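`CC[C:5]#[N+:4][CH2-:1].C[C:9]1=[CH:2]C1`

An ethyl group sits on C5 and a methyl group on C9 in the reaction as drawn: `CC[C:5]#[N+:4][CH2-:1].C[C:9]1=[CH:2]C1>>CC[C:5]1=[N:4][CH2:1][C@H:2]2C[C@@:9]12C`. C1 is a methylene end with two hydrogens, and C2 carries one hydrogen. The step drawn here, read from left to right, is a 1,3-dipolar cycloaddition of a nitrile ylide to an alkene.

What does the ylide bring? In `CC[C:5]#[N+:4][CH2-:1]` the chain of reacting atoms runs from C1 through N4 to C5. N4 carries the formal positive charge and C1 the formal negative one. The drawn triple bond is the carbon-nitrogen bond at the nitrile end, and C5 has the ethyl group as its one substituent, with no hydrogen on it.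

What does the alkene bring? The structure `C[C:9]1=[CH:2]C1` is a cyclopropene, a three-membered ring with a double bond in it. The ring atoms are C9, C2 and a methylene carbon, and that methylene carbon stands next to both alkene carbons. The two alkene carbons differ as drawn: C9 bears the methyl group, and C2 bears a hydrogen.

Which bonds change? C5-C9 forms, and it joins the carbon with the ethyl group to the carbon with the methyl group. C1-C2 forms, and it joins the methylene end to the alkene carbon with the hydrogen. Two bonds form, and none breaks as drawn. C9-C2 drops to a single bond.

What does the product look like? The structure `CC[C:5]1=[N:4][CH2:1][C@H:2]2C[C@@:9]12C` is bicyclic: a five-membered ring shares an edge with a three-membered ring. The ring closed in this step runs through C5, N4, C1, C2 and C9 and back to C5. The drawn carbon-nitrogen bond of the product is a double bond, and the formal charges of the ylide are gone.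

Where does each group end up? The ethyl group remains on C5, now a ring carbon of the imine unit. C1 stands as a ring methylene between N4 and C2. C9 keeps its methyl group and has no hydrogen, while C2 keeps its hydrogen. Both are drawn as stereocentres, and both are shared by the two rings. The methylene carbon of the cyclopropene remains the third atom of the three-membered ring.

Energies are electronic, at B3LYP-D3(BJ)/def2-SVP in the gas phase, counted from the complex of the two partners; how far a bond has come means the share made of its change in Wiberg bond order between the path's two ends. This step's barrier is 6.3 kcal/mol and its reaction energy -90.5 kcal/mol. At the saddle point C5-C9 measures 2.49 Å (bond order 0.18) and C1-C2 measures 2.61 Å (bond order 0.17).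

There the two forming bonds have come 17% of their way on the mean; in its class, 166 steps computed alike, the median is 23% and eight of ten lie between 17% and 27%: this step lies at the lower edge of that span. Halved at the median of their reaction energies, -61.9 kcal/mol, these steps show a median of 22% at the saddle points of the more downhill half and of 24% in the other half: in this class the bonds have come less far at the saddle points of the more downhill steps; this step is of the more downhill half. Three classes, computed alike and ordered by their median reaction energies, each with that median and, behind it, the median of how far the bonds have come at its saddle points: this step's class, 166 steps: -61.9 kcal/mol, 23%; a [3,3]-sigmatropic rearrangement of an allylic cyanate or thiocyanate to an isocyanate or isothiocyanate, 162 steps: -29.8 kcal/mol, 38%; a loss of carbon monoxide from a pyrrole-2,3-dione to an imidoylketene, 49 steps: +39.7 kcal/mol, 75%. This step's reaction energy is better taken from ωB97M-V/def2-TZVP, which on the same geometries gives -98.6 kcal/mol. At ωB97M-V/def2-TZVP the median reaction energy for this step's class would be about -70 kcal/mol in place of -61.9 kcal/mol. At ωB97M-V/def2-TZVP the median reaction energy for the loss of carbon monoxide from a pyrrole-2,3-dione to an imidoylketene would be about +31 kcal/mol in place of +39.7 kcal/mol.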